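`O=[C:9]=[CH:3]F.FC(F)C[CH:6]=[O:2]`

Two new bonds to make here: C3-C6 forms and C9-O2 forms. No bond breaks as drawn, but C3-C9 drops to a single bond and C6-O2 drops to a single bond. `O=[C:9]=[CH:3]F` brings C9 and C3: C9 is double-bonded to its own outer oxygen and to C3, and C3 carries a fluorine and a hydrogen. `[O:2]=[CH:6]CC(F)F` brings C6 and O2: C6 is the aldehyde carbon, bonded to O2, a hydrogen and a methylene next to a carbon with two fluorines. Going round the new links, C3, C6, O2 and C9 close into a cycle. The drawn product `O=[C:9]1[O:2][C@@H:6](CC(F)F)[C@@H:3]1F` has a four-membered ring holding one oxygen. C9 stays a carbonyl carbon in it, and C3 and C6 are stereocentres.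

Does the word barrier name one number for this saddle point? How high is it in bare electronic energy, and where does it stand once vibrations, heat and the standard state enter? What do other levels give on the same structures? And what does a continuum medium do?

Convention for these notes: energies are given in electronic energy at ωB97M-V/def2-TZVP//B3LYP-D3(BJ)/def2-SVP in the gas phase, unless something else is named, and a barrier is counted from the separated molecules. Starting point: the saddle point stands at a 12.9 kcal/mol barrier in electronic energy above the separated molecules at ωB97M-V/def2-TZVP//B3LYP-D3(BJ)/def2-SVP in the gas phase. That is my reference number for everything below.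

The zero-point term comes in first, and the saddle point is then at a 14.7 kcal/mol barrier in electronic energy with zero-point energy above the separated molecules at ωB97M-V/def2-TZVP//B3LYP-D3(BJ)/def2-SVP in the gas phase. The enthalpy of activation is the heat taken up at constant pressure in going from the reactants to the transition state. Here the calculation has a 14.0 kcal/mol barrier in enthalpy above the separated molecules at ωB97M-V/def2-TZVP//B3LYP-D3(BJ)/def2-SVP in the gas phase. Free energy comes next: the saddle point lies at a 26.2 kcal/mol barrier in free energy (harmonic, 1 atm) above the separated molecules at ωB97M-V/def2-TZVP//B3LYP-D3(BJ)/def2-SVP in the gas phase. Treating the low modes differently gives a 27.3 kcal/mol barrier in free energy (low modes after Grimme, 1 atm) above the separated molecules at ωB97M-V/def2-TZVP//B3LYP-D3(BJ)/def2-SVP in the gas phase. Changing the standard state gives a 24.3 kcal/mol barrier in free energy (harmonic, 1 M) above the separated molecules at ωB97M-V/def2-TZVP//B3LYP-D3(BJ)/def2-SVP in the gas phase. The same change with the other treatment of the low modes gives a 25.4 kcal/mol barrier in free energy (low modes after Grimme, 1 M) above the separated molecules at ωB97M-V/def2-TZVP//B3LYP-D3(BJ)/def2-SVP in the gas phase.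

Now hold the structures still and swap the electronic method. Side by side, keeping the structures of the saddle point and of the minima on both sides as B3LYP-D3(BJ)/def2-SVP gave them, the barrier in electronic energy above the separated molecules in the gas phase is 9.3 kcal/mol at B3LYP-D3(BJ)/def2-SVP, 12.1 kcal/mol at M06-2X/6-31G(d), 13.3 kcal/mol at ωB97X-D/def2-SVP and 12.9 kcal/mol at ωB97M-V/def2-TZVP. Against the geometry's own method, in electronic energy in the gas phase, the change from B3LYP-D3(BJ)/def2-SVP to M06-2X/6-31G(d)//B3LYP-D3(BJ)/def2-SVP raises the barrier, counted from the separated molecules, by 2.9 kcal/mol. A second comparison of that kind: in electronic energy in the gas phase, the change from B3LYP-D3(BJ)/def2-SVP to ωB97X-D/def2-SVP//B3LYP-D3(BJ)/def2-SVP raises the barrier, counted from the separated molecules, by 4.0 kcal/mol.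

Last, the continuum media. For acetonitrile, going from the gas phase to a conductor-like polarizable continuum model of acetonitrile at B3LYP-D3(BJ)/def2-SVP, in electronic energy, raises the barrier, counted from the separated molecules, by 1.1 kcal/mol, while going from the gas phase to the SMD (solvation model based on density) continuum model of acetonitrile at B3LYP-D3(BJ)/def2-SVP, in electronic energy, moves the barrier, counted from the separated molecules, by 0.1 kcal/mol, which counts as about the same. For toluene, going from the gas phase to a conductor-like polarizable continuum model of toluene at B3LYP-D3(BJ)/def2-SVP, in electronic energy, moves the barrier, counted from the separated molecules, by 0.6 kcal/mol, which counts as about the same, while going from the gas phase to the SMD (solvation model based on density) continuum model of toluene at B3LYP-D3(BJ)/def2-SVP, in electronic energy, moves the barrier, counted from the separated molecules, by 0.0 kcal/mol, which counts as about the same.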